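In `C[C:1](O)([NH2:6])[CH2:5]C[C:7](O)=[O:2]>>[H]/[N:6]=[C:1](/C)O.O[C:7]1([OH:2])C[CH2:5]1`, C5-C7 forms and O2-H6 forms. C1-C5 breaks and N6-H6 breaks. A carbon-carbon bond forms, a hydrogen-oxygen bond forms, a carbon-carbon bond breaks, a hydrogen-nitrogen bond breaks, a carbon-nitrogen single bond becomes a double bond and a carbon-oxygen double bond becomes a single bond: this step and the other members of its class, steps that start from one molecule, taken from a public data set and computed anew, share this pattern of bonds. The sorting looks at the changing bonds and at which of them share an atom, at nothing beyond in the molecule; the members hold up to 10 non-hydrogen atoms. The reactant `C[C:1]([NH2:6])(O)[CH2:5]C[C:7](=[O:2])O` is an open chain of five carbons, with a methyl group at one end and a carboxylic acid at the other. C1 carries four groups: the methyl group, a hydroxyl group, the amino group of N6, and C5. N6 bears two hydrogens, one of which is H6. C5 is a methylene carbon, separated from C7 by one methylene group. C7 is the carboxyl carbon, with a hydroxyl group and the carbonyl oxygen O2. In the same step, C1-N6 rises to a double bond and C7-O2 drops to a single bond. At the saddle point the reacting atoms C1, C5, C7, O2, H6 and N6 form a ring of six atoms. The one molecule ends as two. In `[H]/[N:6]=[C:1](/C)O`, C1 now bears the methyl group, the hydroxyl group and a double bond to N6, which bears one hydrogen. In `O[C:7]1([OH:2])C[CH2:5]1`, the new C5-C7 bond closes a three-membered carbon ring, and C7 now bears two hydroxyl groups, one of them holding the new O2-H6 bond. Barriers from the minimum at the reactant end of the path, in electronic energy, in the gas phase, on geometries optimised at B3LYP-D3(BJ)/def2-SVP. +5.8 kcal/mol: by so much this step's barrier moves from B3LYP-D3(BJ)/def2-SVP, 74.5 kcal/mol, to ωB97M-V/def2-TZVP, 80.3 kcal/mol. Its class, 60 steps computed alike, has a median of +4.8 kcal/mol for that change, with eight of ten from +2.3 kcal/mol to +8.0 kcal/mol: this step lies inside that span. For a next step of this class computed alike: add the class's median to the barrier at B3LYP-D3(BJ)/def2-SVP and allow for 3.2 kcal/mol: in eight of ten or more of these steps the sum lay that near the barrier at ωB97M-V/def2-TZVP. Taken as it is, this step's barrier at B3LYP-D3(BJ)/def2-SVP misses the one at ωB97M-V/def2-TZVP by 5.8 kcal/mol; with the median added the sum reads 79.3 kcal/mol and misses by 1.0 kcal/mol: within the allowance. This step is itself among the 60 steps counted.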